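What could the forecaster see, and what not? It had the two drawn structures, the list of bonds that change, the method and the medium. It had no energy, no distance and no bond order.

The structures themselves say this. The reactant `N[c:3]1[cH:1][n:9][cH:2][n:5]1N` is a five-membered ring of three carbons and two nitrogens, with one amino group on C3 and another on N5. The product `N/[C:3]([CH:1]1[N:9]=[CH:2]1)=[N:5]\N` keeps C1, N9 and C2 in a three-membered ring, and C3 hangs from C1 as an open arm that ends in N5 and its amino group. To get from one to the other, C2-C1 forms across the ring and N5-C2 breaks.

The forecaster reasoned that the five-membered ring gives up a stabilised cyclic arrangement for a small ring with a double bond inside it. It thought that the conjugated open arm would repay only a part of that cost. The forecaster argued that the amino group on C3 could push electron density toward N5, and that the amino group on N5 could weaken the bond to C2. To the forecaster neither effect would remove the penalty, so it expected a step that costs energy and a barrier above that of common pericyclic steps. The forecaster concluded that a product placed so high should give a late transition state. The new carbon-carbon bond was expected to be longer than a normal single bond yet clearly bonded, and the breaking bond was expected to be stretched beyond its length in the ring.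

What has to be known first is the geometry of the saddle point, where the reacting atoms form a ring of four atoms. For the new bond, the optimised structure has C2-C1 at 1.81 Å at the transition state, against C2-C1 at 1.45 Å at the product end of the path. The blind forecast of 1.85 Å for C2-C1 at the transition state was 0.04 Å too long, which counts as a hit. What of the bond that opens? The path starts with N5-C2 at 1.37 Å at the reactant end of the path and reaches N5-C2 at 1.95 Å at the transition state. On that distance, the forecast of 2.05 Å for N5-C2 was 0.10 Å too long, which counts as a hit.

How far has the bonding itself changed at this point? A definition is needed here: by bond order is meant the Wiberg bond order in the IAO basis, by charge the IAO charge, at B3LYP-D3(BJ)/def2-SVP. With it, C2-C1 stands at 45% of its change in bond order at the transition state, and N5-C2 stands at 65% of its change in bond order. Over both, the two forming and breaking bonds have made 55% of their change in bond order on average. As to the place of the saddle point on the path, the blind forecast that the transition state would be late does not hold: the transition state is central.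

How high is the climb? The convention comes before the number: what follows is electronic energy at ωB97M-V/def2-TZVP on geometries from B3LYP-D3(BJ)/def2-SVP in the gas phase wherever nothing else is named, with each barrier counted from the minimum at the reactant end of the path. The end point of the path lies at a reaction energy in electronic energy between the minima at the two ends of the path at ωB97M-V/def2-TZVP//B3LYP-D3(BJ)/def2-SVP in the gas phase that comes to 42.2 kcal/mol. The calculation finds a barrier in electronic energy above the minimum at the reactant end of the path at ωB97M-V/def2-TZVP//B3LYP-D3(BJ)/def2-SVP in the gas phase that comes to 95.4 kcal/mol. For this height, the blind forecast of 68.0 kcal/mol for the barrier in electronic energy above the minimum at the reactant end of the path at ωB97M-V/def2-TZVP//B3LYP-D3(BJ)/def2-SVP in the gas phase was 27.4 kcal/mol too low.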